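In the azide `COC[N:9]=[N+:6]=[N-:3]`, N9 carries a methoxymethyl group, N3 is the unsubstituted terminal nitrogen, and N6 stands between them. In the alkene `CC[CH:5]=[C:8](C)C`, C5 bears an ethyl group and one hydrogen, while C8 bears two methyl groups. The product as drawn is `CC[C@H:5]1[N:3]=[N:6][N:9](COC)[C:8]1(C)C`. Its ring of five atoms holds N3, N6, N9, C8 and C5, with the methoxymethyl group on N9 next to the two methyl groups on C8. Two bonds form, N9-C8 and N3-C5, while C8-C5 drops to a single bond and N9-N6 drops to a single bond.

As drawn, from left to right, this step is a 1,3-dipolar cycloaddition of an azide to an alkene.

The forecaster expected only a weak frontier interaction between the azide and this unactivated alkene. The alkyl groups should help slightly with the electrophilic terminal nitrogen, but the three substituents should hinder the approach of the two termini. The forecaster reasoned that azide additions to simple alkenes would be sluggish and need heating, and that a trisubstituted partner would sit at the slower end. The forecaster also reasoned that trading two pi bonds for two new sigma bonds would be favourable. The azide's lost stabilisation and the eclipsing in the product should count against that, but the forecaster concluded that the electronic energy would still fall clearly.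

For the numbers that follow, the level is ωB97M-V/def2-TZVP//B3LYP-D3(BJ)/def2-SVP in the gas phase, the energies are given in electronic energy and a barrier is counted from the separated molecules, unless something else is named. The calculation gives a 20.5 kcal/mol barrier at ωB97M-V/def2-TZVP//B3LYP-D3(BJ)/def2-SVP in the gas phase, in electronic energy, above the separated molecules. The blind forecast of 24.0 kcal/mol for the barrier in electronic energy above the separated molecules at ωB97M-V/def2-TZVP//B3LYP-D3(BJ)/def2-SVP in the gas phase turned out 3.5 kcal/mol too high.

That figure depends on where the count begins. The two partners also form a complex, and this minimum offers a second starting point. Taking the complex as the zero yields a 24.5 kcal/mol barrier at ωB97M-V/def2-TZVP//B3LYP-D3(BJ)/def2-SVP in the gas phase, in electronic energy, above the complex of the two partners. Counted from the complex of the two partners the barrier in electronic energy at B3LYP-D3(BJ)/def2-SVP in the gas phase is 6.4 kcal/mol higher than counted from the separated molecules. One caution: in a basis of this size each partner borrows the other's basis functions once the two are close, which lowers the complex and the transition state by a few kcal/mol against the separated molecules (basis-set superposition).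

A further thing that can be varied on this saddle point is the level of theory. Level after level on the same structures (the saddle point and the minima on both sides, from B3LYP-D3(BJ)/def2-SVP), the barrier in electronic energy above the separated molecules in the gas phase reads 13.3 kcal/mol at B3LYP-D3(BJ)/def2-SVP, 14.0 kcal/mol at PBE0-D3(BJ)/def2-SVP, 22.7 kcal/mol at ωB97X-D/def2-TZVP and 20.5 kcal/mol at ωB97M-V/def2-TZVP. Two of these readings can be put as shifts from the level that supplied the geometries. Set against B3LYP-D3(BJ)/def2-SVP, PBE0-D3(BJ)/def2-SVP//B3LYP-D3(BJ)/def2-SVP moves the barrier, counted from the separated molecules, by 0.7 kcal/mol: the two values count as about the same; both barriers are in electronic energy in the gas phase. For the other comparison, set against B3LYP-D3(BJ)/def2-SVP, ωB97X-D/def2-TZVP//B3LYP-D3(BJ)/def2-SVP raises the barrier, counted from the separated molecules, by 9.4 kcal/mol; both barriers are in electronic energy in the gas phase.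

The last question is where the step leads. The path ends with a -29.7 kcal/mol reaction energy at ωB97M-V/def2-TZVP//B3LYP-D3(BJ)/def2-SVP in the gas phase, in electronic energy, between the minima at the two ends of the path. The geometry's own level gives a -24.6 kcal/mol reaction energy at B3LYP-D3(BJ)/def2-SVP in the gas phase, in electronic energy, between the minima at the two ends of the path. The step also has a -34.2 kcal/mol reaction energy at ωB97M-V/def2-TZVP//B3LYP-D3(BJ)/def2-SVP in the gas phase, in electronic energy, between the separate, relaxed molecules of the two sides. The blind forecast of -29.0 kcal/mol for the reaction energy in electronic energy between the separate, relaxed molecules of the two sides at ωB97M-V/def2-TZVP//B3LYP-D3(BJ)/def2-SVP in the gas phase turned out 5.2 kcal/mol too high.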